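The reactant is `O=CO[CH2:4][CH:5]=O`, and the first task is to see what sits where. C4 carries H4 and is bonded to the oxygen of the ester group. It also keeps a second hydrogen, which bears no label and stays in place. Its other neighbour is C5, an aldehyde carbon that carries H5 and a doubly bonded oxygen. So the two carbons of the step are neighbours, and each holds one named hydrogen.

What is asked of these atoms stands in the reaction as drawn: `O=CO[CH2:4][CH:5]=O>>[H][H].O=CO[CH:4]=[C:5]=O`. H5-H4 forms, a new bond between the two named hydrogens. C5-H5 breaks, and C4-H4 breaks. C5-C4 rises to a double bond, so C5 ends up doubly bonded to both C4 and its oxygen. At the transition state the reacting atoms form a ring of four atoms.

Nothing in the drawing says how hard this is or in what sequence it runs. What could be argued from the structures alone? The forecaster reasoned that the tight four-centre arrangement would be costly. It expected C4-H4 and C5-H5 to be lost at the saddle while the new bonds would be only partly formed, and it inferred the height of the barrier from that cost. The forecaster judged that the ketene would lie above the aldehyde in energy. It reasoned that this would push the transition state late on the path. The forecaster thought that the ester oxygen would make H4 acidic and that the carbonyl would make H5 hydridic. It argued that this polarised transfer would start with C4-H4 lengthening, and H5-H4 would close only as C5 gave up its hydrogen. The forecaster concluded that C4-H4 would change before H5-H4. It also concluded that the path would run in two stages around its single saddle.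

Each of those claims can be tested, but only once the terms are fixed. What does a height mean here? Energies are given in electronic energy at B3LYP-D3(BJ)/def2-SVP in the gas phase, unless something else is named, and a barrier is counted from the minimum at the reactant end of the path. And what does a bond order mean? The bond orders are of Wiberg's kind, in the IAO basis.

Now walk the path from the reactant end. Three distances are worth watching: the gap between H5 and H4, and the two bonds that tie these hydrogens to carbon. 27% into the stretch of the path in which the bonds change, the electronic energy at B3LYP-D3(BJ)/def2-SVP in the gas phase stands at 65.5 kcal/mol above the minimum at the reactant end of the path; H5-H4 is 1.37 Å long (bond order 0.06), C5-H5 is 1.20 Å long (0.76), C4-H4 is 1.47 Å long (0.58).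

Where does the top of the path lie, and what does the ring look like there? The transition state comes at 47% of the stretch of the path in which the bonds change. 47% into the stretch of the path in which the bonds change, the electronic energy at B3LYP-D3(BJ)/def2-SVP in the gas phase stands at 79.5 kcal/mol above the minimum at the reactant end of the path; H5-H4 is 1.01 Å long (bond order 0.33), C5-H5 is 1.36 Å long (0.47), C4-H4 is 1.68 Å long (0.26). The position of the saddle can now be judged: the blind forecast that the transition state would be late does not hold: judged by how far the bond changes have come, the transition state is central.

How high is that top, and what does a second level of theory say? The top of the path defines a barrier in electronic energy above the minimum at the reactant end of the path at B3LYP-D3(BJ)/def2-SVP in the gas phase that comes to 79.5 kcal/mol. Next to it stands a barrier in electronic energy above the minimum at the reactant end of the path at ωB97M-V/def2-TZVP//B3LYP-D3(BJ)/def2-SVP in the gas phase that comes to 83.8 kcal/mol. The blind forecast of 84.0 kcal/mol for the barrier in electronic energy above the minimum at the reactant end of the path at B3LYP-D3(BJ)/def2-SVP in the gas phase came out 4.5 kcal/mol too high.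

Do the bonds change together or one after the other? One number per bond is needed for that: the place where each passes its midpoint. C4-H4 is half changed at 35% of the stretch of the path in which the bonds change, C5-H5 is half changed at 48% of that stretch, and H5-H4 is half changed at 55% of that stretch. The same question can be put to the saddle alone. At the transition state, C4-H4 is further along than H5-H4. Concerning the sequence of those two bonds, the blind forecast that C4-H4 would change before H5-H4 along the path has the numbers leaning in its favour: they put C4-H4 ahead, though not by enough on every measure for a firm call.

How many stages does the path have? The forecast that the path would run in two stages does not hold: the path has a single stage.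

One more look at the same three distances is needed, on the other side of the top. H5 and H4 are the atoms to watch. 76% into the stretch of the path in which the bonds change, the electronic energy at B3LYP-D3(BJ)/def2-SVP in the gas phase stands at 67.6 kcal/mol above the minimum at the reactant end of the path; H5-H4 is 0.79 Å long (bond order 0.77), C5-H5 is 1.72 Å long (0.14), C4-H4 is 1.98 Å long (0.04). At 76% of that stretch the path is not yet at its end: the energy there lies 28.2 kcal/mol above the minimum at the product end of the path. The calculation gives a 39.4 kcal/mol reaction energy in electronic energy between the minima at the two ends of the path at B3LYP-D3(BJ)/def2-SVP in the gas phase.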